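`C1CC([C:4]([CH:2]=[CH2:1])=[N+:8]=[N-:7])C1`

Which bonds have to be made and broken between C1, C2, C4, N7 and N8 in `C1CC([C:4]([CH:2]=[CH2:1])=[N+:8]=[N-:7])C1>>C1CC([C:4]2=[CH:2][CH2:1][N:7]=[N:8]2)C1`?

The step drawn here, read from left to right, is a 1,5-electrocyclisation of a vinyldiazo compound to a 3H-pyrazole.

What is the reactant? It is an open chain of five atoms, running C1, C2, C4, N8, N7. C1 is a methylene end with two hydrogens, double-bonded to C2, and C2 bears one hydrogen. C2 is singly bonded to C4, the diazo carbon, which bears no hydrogen. N8, the central nitrogen of the diazo group, carries the formal positive charge. N7, the end of the chain, carries the formal negative charge and has N8 as its one neighbour.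

What sits on this chain beyond its hydrogens? The one substituent is the cyclobutyl group on C4. N7 and N8 carry nothing else.

Which bond is made? C1-N7 forms. It joins the two ends of the chain, so a five-membered ring closes.

Which bond is broken? The drawing shows none: each atom of the chain stays attached to its neighbours. The change lies in the bond orders along the chain. C1-C2 drops to a single bond. C2-C4 rises to a double bond. C4-N8 drops to a single bond. N8-N7 is drawn as a double bond on both sides.

What is new in the product? The new ring has C1 as its one saturated carbon, with two hydrogens, C2 and N7 as its neighbours. The two nitrogens have lost their formal charges. C4 is singly bonded to N8 and still bears the cyclobutyl group.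

Both barriers count from the reactant at its lowest located minimum, at B3LYP-D3(BJ)/def2-SVP in the gas phase, with geometries and harmonic frequencies of that level; in this class one molecule passes through the saddle point. Zero-point energy is what a molecule's vibrations keep at absolute zero; a barrier takes in its change from starting point to saddle point. In electronic energy 25.0 kcal/mol, with zero-point energy 24.0 kcal/mol: this reaction's correction comes to -1.0 kcal/mol. Four in five of 57 counted reactions of the class show a correction from -1.2 kcal/mol to -0.8 kcal/mol, median -1.0 kcal/mol. What to try on a further reaction of the class: take off 1.0 kcal/mol, allow a margin of 0.2 kcal/mol; at least four cases in five stayed inside that. Here: 24.0 kcal/mol with the median correction, 24.0 kcal/mol by the calculation: 0.0 kcal/mol apart, inside the margin.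

How often such an estimate holds was counted on some computed cases of the class; for further cases it may hold less often.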